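`NC1=[CH:9][N:7]2[C:2](N)=[N:5][C:1]12N`

Student: How far does the barrier of this ring opening move when I change the level of theory?

Tutor: Start with the bonds, and only then turn to the energies. One bond has to go: C1-N7 breaks. Nothing new forms. In the reactant `NC1=[CH:9][N:7]2[C:2](N)=[N:5][C:1]12N` the atoms C1, N5, C2 and N7 make up a small ring, and C1-N7 is also the bond that this ring shares with its neighbour, the ring that holds C9. Cutting the shared bond merges both rings into a single six-membered ring, the product `Nc1[cH:9][n:7][c:2](N)[n:5][c:1]1N`. Follow the drawing around the new ring. C1-N5, drawn single in the reactant, gains double-bond character. C9-N7 and C2-N7, also drawn single at the start, gain double-bond character as well. The three amino groups stay where they are, one of them on C1 and one on C2. At the saddle point the reacting atoms form a ring of four atoms.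

Now to your question. The saddle point and the minima on both sides of it were optimised once, at B3LYP-D3(BJ)/def2-SVP, and every other level is a single point on those structures. Before any energy appears you need the convention: unless something else is named, an energy here is an electronic energy at B3LYP-D3(BJ)/def2-SVP in the gas phase, and a barrier is counted from the minimum at the reactant end of the path.

How high is the climb out of the reactant minimum at the geometry's own level? What do the other levels make of it? For this step the calculation shows that, with the saddle point and the minima on both sides kept as optimised at B3LYP-D3(BJ)/def2-SVP, the barrier in electronic energy above the minimum at the reactant end of the path in the gas phase comes to 6.3 kcal/mol at B3LYP-D3(BJ)/def2-SVP, 6.4 kcal/mol at B3LYP/def2-SVP, 9.6 kcal/mol at M06-2X/def2-TZVP and 9.1 kcal/mol at ωB97M-V/def2-TZVP.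

The reaction energies deserve a paragraph of their own. At the geometry's own level the calculation gives a reaction energy of -82.2 kcal/mol in electronic energy between the minima at the two ends of the path at B3LYP-D3(BJ)/def2-SVP in the gas phase. With the dispersion term left out it gives a reaction energy of -81.4 kcal/mol in electronic energy between the minima at the two ends of the path at B3LYP/def2-SVP//B3LYP-D3(BJ)/def2-SVP in the gas phase. Next in the series comes a reaction energy of -76.2 kcal/mol in electronic energy between the minima at the two ends of the path at M06-2X/def2-TZVP//B3LYP-D3(BJ)/def2-SVP in the gas phase. The series closes with a reaction energy of -73.6 kcal/mol in electronic energy between the minima at the two ends of the path at ωB97M-V/def2-TZVP//B3LYP-D3(BJ)/def2-SVP in the gas phase.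

What remains is how each level shifts the barrier against the geometry's own level, taken in the same order. As for the dispersion term, at B3LYP-D3(BJ)/def2-SVP, in electronic energy, the D3(BJ) dispersion term moves the barrier, counted from the minimum at the reactant end of the path, by 0.1 kcal/mol, which counts as about the same. For the next level, going from B3LYP-D3(BJ)/def2-SVP to M06-2X/def2-TZVP//B3LYP-D3(BJ)/def2-SVP, in electronic energy in the gas phase, raises the barrier, counted from the minimum at the reactant end of the path, by 3.2 kcal/mol. And for the final one, going from B3LYP-D3(BJ)/def2-SVP to ωB97M-V/def2-TZVP//B3LYP-D3(BJ)/def2-SVP, in electronic energy in the gas phase, raises the barrier, counted from the minimum at the reactant end of the path, by 2.8 kcal/mol.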